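The drawn reaction is `[c:2]1(nnnc2c1sc(n2)Nc1ccccc1)[Cl:3].C1CC[NH:4]C1>>[Cl-:3].[c:2]1(c2sc(nc2nnn1)Nc1ccccc1)[NH+:4]1CCCC1`. C2 carries the chlorine Cl3 and stands in a ring between one of three adjacent ring nitrogens and a ring-fusion carbon that bears the ring sulfur. The phenylamino group sits on the carbon between that sulfur and the remaining ring nitrogen. N4 is the ring nitrogen of the pyrrolidine and bears one hydrogen. As drawn, the step is an attack of a neutral amine at a chlorine-bearing heteroaryl carbon. Two bonds change: C2-N4 forms and Cl3-C2 breaks. The products are chloride and a cation in which N4 keeps its hydrogen and carries a formal positive charge.

How high is the barrier of this step? Which kind of energy does a quoted figure belong to, and what serves as its zero? For the discussion below, the zero is the separated molecules, in gas-phase electronic energy, except where stated. The source of structures and energies is OrbMol v2 (a neural network potential). On this footing this step has a barrier of 11.1 kcal/mol, in electronic energy, above the separate molecules. The barrier rests on one starting conformer.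

What happens to that figure when the kind of energy changes? The treatment of low modes after Grimme gives each vibration an entropy between that of a harmonic oscillator and that of a free rotor, closer to the rotor the softer the vibration, while zero-point energy and enthalpy stay harmonic. With this treatment this step has a barrier of 26.8 kcal/mol, in free energy (298 K and 1 atm, low modes after Grimme), above the isolated molecules. Comparing the two kinds, free energy in place of electronic energy raises the barrier counted from the isolated molecules by 15.7 kcal/mol.

Where does the count begin? The separated molecules offer one zero, and the two partners held in contact offer another. Between these two, from the partners' complex the electronic barrier is 7.8 kcal/mol higher than from the isolated molecules. The step accordingly shows a barrier of 18.9 kcal/mol, in electronic energy, above the complex of both partners. The free-energy counterpart is a barrier of 21.4 kcal/mol, in free energy, above the complex of the two partners.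

One question remains: where does the step lead? This step has a reaction energy of -15.0 kcal/mol, in electronic energy, from one end of the path to the other, with the products together as an ion pair (a count that starts at the reactant complex). The potential was fitted to ωB97M-V with def2-TZVPD. A shift fitted to DFT on related steps lowered the energy of the saddle point by three tenths of a kcal/mol.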